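`C[N:4]=[C:9]=O.C/[CH:1]=[CH:3]\N`

Bonds to track: C9-C3 forms and N4-C1 forms, and those are the only two new bonds in `C[N:4]=[C:9]=O.C/[CH:1]=[CH:3]\N>>C[N:4]1[C:9](=O)[C@H:3](N)[C@@H:1]1C`. The partners are the isocyanate `C[N:4]=[C:9]=O` and the amino-substituted alkene `C/[CH:1]=[CH:3]\N`. C9 is the central carbon of the isocyanate, sitting between N4 and the oxygen; N4 carries a methyl group. In the alkene, C3 bears the amino group and C1 bears a methyl group. C9 is joined to N4 and C3 is joined to C1, so the two new bonds close a ring, giving `C[N:4]1[C:9](=O)[C@H:3](N)[C@@H:1]1C`, where the carbonyl group stays on C9. C3-C1 drops to a single bond. N4-C9 drops to a single bond. At the saddle point the reacting atoms C1, C3, C9 and N4 form a ring of four atoms.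

Questions for these notes: how high is the climb to that saddle point, and how much does the number move when the same optimised structures are handed to another level?

Convention for everything below: the level is B3LYP-D3(BJ)/def2-SVP in the gas phase and the energies are given in electronic energy, unless something else is named; a barrier is counted from the separated molecules.

For the geometry's own level the calculation gives a barrier of 36.4 kcal/mol in electronic energy above the separated molecules at B3LYP-D3(BJ)/def2-SVP in the gas phase.

Next, the single points on those same structures, starting with the level whose name stands closest to the geometry's own. Here the calculation gives a barrier of 42.4 kcal/mol in electronic energy above the separated molecules at B3LYP/def2-SVP//B3LYP-D3(BJ)/def2-SVP in the gas phase. As for the shift, set against B3LYP-D3(BJ)/def2-SVP, B3LYP/def2-SVP//B3LYP-D3(BJ)/def2-SVP raises the barrier, counted from the separated molecules, by 6.0 kcal/mol, both in electronic energy in the gas phase.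

Then the remaining level, which differs in both parts of its name. Here the calculation gives a barrier of 36.8 kcal/mol in electronic energy above the separated molecules at ωB97M-V/def2-TZVP//B3LYP-D3(BJ)/def2-SVP in the gas phase. As for its shift, set against B3LYP-D3(BJ)/def2-SVP, ωB97M-V/def2-TZVP//B3LYP-D3(BJ)/def2-SVP moves the barrier, counted from the separated molecules, by 0.4 kcal/mol, which counts as about the same, both in electronic energy in the gas phase.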